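Both reactions share one skeleton and one set of reacting atoms, written for the cyano member as `N#C[C:9]1([N+:5](=[O:4])[O-:8])CCCC[CH2:2]1>>N#C[C:9]1=[CH:2]CCCC1.[N:5](=[O:4])[OH:8]` and for the acetoxymethyl member as `CC(=O)OC[C:9]1([N+:5](=[O:4])[O-:8])CCCC[CH2:2]1>>CC(=O)OC[C:9]1=[CH:2]CCCC1.[N:5](=[O:4])[OH:8]`. In each, a six-membered carbon ring carries a nitro group. The hydrogen H2 moves from the ring carbon C2 to the nitro oxygen O8: H2-C2 breaks and H2-O8 forms. C9-N5 breaks in the same step, and C2-C9 rises to a double bond.

One thing differs: the group on C9. The cyano group in `N#C[C:9]1([N+:5](=[O:4])[O-:8])CCCC[CH2:2]1` and the acetoxymethyl group in `CC(=O)OC[C:9]1([N+:5](=[O:4])[O-:8])CCCC[CH2:2]1` each sit directly on a reacting atom, the carbon whose bond to N5 breaks. What does this swap do to the barrier of the step?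

An answer needs energies. Unless the sentence names something else, read every energy as electronic energy at ωB97M-V/def2-TZVP on geometries from B3LYP-D3(BJ)/def2-SVP in the gas phase and every barrier as measured from the reactant at its lowest located minimum. In the calculation, from the acetoxymethyl member to the cyano member the barrier in electronic energy above the reactant at its lowest located minimum at ωB97M-V/def2-TZVP//B3LYP-D3(BJ)/def2-SVP in the gas phase goes down by 1.9 kcal/mol, from 48.2 kcal/mol to 46.3 kcal/mol.

Now each member's transition state. The group stands on C9. The next bond to ask about is C9-N5: how long is it there, and how far has its bond order moved between the two ends of the path? Then come H2-C2 on the neighbouring carbon and H2-O8 at the oxygen that takes the hydrogen. Do these three bonds answer alike in the two members, or does the swap at C9 show up in them? By bond order is meant the Wiberg bond order in the IAO basis, at B3LYP-D3(BJ)/def2-SVP. The optimised structures give this result: the two members are about the same in the H2-O8 distance, the H2-C2 distance, the C9-N5 distance, the share of its change in bond order that H2-O8 has made, the share of its change in bond order that H2-C2 has made and the share of its change in bond order that C9-N5 has made, all at the transition state.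

That leaves the end of the step. Each member finishes as two separate molecules: the ring alkene, `N#C[C:9]1=[CH:2]CCCC1` or `CC(=O)OC[C:9]1=[CH:2]CCCC1`, and `[O:4]=[N:5][OH:8]`, which holds H2, N5 and both oxygens. How do the two ends stand against each other? As for where the step ends, the reaction energy in electronic energy between the separate, relaxed molecules of the two sides at ωB97M-V/def2-TZVP//B3LYP-D3(BJ)/def2-SVP in the gas phase for the acetoxymethyl member, 21.6 kcal/mol, is higher than that for the cyano member, 12.5 kcal/mol.

One question remains: how far does the barrier comparison hang on the method of calculation? With the method that produced the geometries, the barrier in electronic energy above the reactant at its lowest located minimum at B3LYP-D3(BJ)/def2-SVP in the gas phase for the acetoxymethyl member, 44.7 kcal/mol, is higher than that for the cyano member, 41.4 kcal/mol.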